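`[CH2:5]=[N+:1]=[N-:3].COB(OC)[C:9]#[CH:6]`

Notes to self on the diazomethane plus alkynyl boronate cycloaddition. The ring in which everything happens has five atoms: C5, N1 and N3 from `[CH2:5]=[N+:1]=[N-:3]`, and C6 and C9 from `COB(OC)[C:9]#[CH:6]`. Going round it: C5, N1, N3, C9, C6, and back to C5. The product is `COB(OC)[C:9]1=[CH:6][CH2:5][N:1]=[N:3]1`, and the whole change reads `[CH2:5]=[N+:1]=[N-:3].COB(OC)[C:9]#[CH:6]>>COB(OC)[C:9]1=[CH:6][CH2:5][N:1]=[N:3]1`.

What the drawings say. Two bonds form: C5-C6 forms between the methylene carbon and the terminal alkyne carbon, and N3-C9 forms between the terminal nitrogen and the alkyne carbon that carries the boron with its two methoxy groups. Inside the partners, C5-N1 drops to a single bond, and the triple bond C6-C9 is drawn as a double bond in the product. The boron group itself is untouched; it just rides along on C9.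

Questions to carry along the path. Do the two new bonds close as a pair or one after the other? Where on the path does the transition state sit? How high is the climb?

Two conventions for these notes: bond orders are Wiberg bond orders in the IAO basis, and unless something else is named, an energy here is an electronic energy at B3LYP-D3(BJ)/def2-SVP in the gas phase, and a barrier is counted from the complex of the two partners.

Start at the reactant end, and look at the two gaps that have to close. There, at 1% of the stretch of the path in which the bonds change the electronic energy at B3LYP-D3(BJ)/def2-SVP in the gas phase is 6.4 kcal/mol above the complex of the two partners, with C5-C6 at 2.56 Å (bond order 0.08), N3-C9 at 2.75 Å (0.04).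

Next thing to locate is the top of the profile. In the calculation the transition state comes at 26% of the stretch of the path in which the bonds change, and judged by how far the bond changes have come, the transition state is early. The climb to it comes out as a barrier of 13.2 kcal/mol in electronic energy above the complex of the two partners at B3LYP-D3(BJ)/def2-SVP in the gas phase. On the same geometries the second method gives a barrier of 16.0 kcal/mol in electronic energy above the complex of the two partners at ωB97M-V/def2-TZVP//B3LYP-D3(BJ)/def2-SVP in the gas phase.

Which of the two gaps has closed further at the top? The computed structure says that C5-C6 is further along than N3-C9 at the transition state.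

Now move past the top to the middle of the stretch and compare the carbon end of the ring with the nitrogen end. Here at 50% of the stretch of the path in which the bonds change the electronic energy at B3LYP-D3(BJ)/def2-SVP in the gas phase is 0.4 kcal/mol above the complex of the two partners, with C5-C6 at 1.71 Å (bond order 0.81), N3-C9 at 2.38 Å (0.44).

That raises the sequence question properly. As for the sequence, along the path C5-C6 changes before N3-C9. The two markers for it: C5-C6 reaches half of its change at 35% of the stretch of the path in which the bonds change, while N3-C9 reaches half of its change at 62% of that stretch. Is there a stop between the two closures? On this point the path runs in one stage.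

Last look, at the product end, where the thing to check is the nitrogen side of the ring and what the energy is there: at 96% of the stretch of the path in which the bonds change the electronic energy at B3LYP-D3(BJ)/def2-SVP in the gas phase is 33.3 kcal/mol below the complex of the two partners, with C5-C6 at 1.51 Å (bond order 1.02), N3-C9 at 1.60 Å (0.95).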